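`CC(C)[C@H:4](C(C)(C)C)[C:6](=O)[N:5]=[N+:2]=[N-:1]>>CC(C)[C@H:4](C(C)(C)C)[N:5]=[C:6]=O.[N:2]#[N:1]`

`CCOC(=O)[C@@H:4](C(C)C)[C:6](=O)[N:5]=[N+:2]=[N-:1]>>CCOC(=O)[C@@H:4](C(C)C)[N:5]=[C:6]=O.[N:2]#[N:1]`

One class holds both reactions shown: taken from left to right as drawn, either one is a Curtius rearrangement.

Both reactions share one reacting chain on the left-hand side: C4, which bears an isopropyl group, is bonded to the carbonyl carbon C6, C6 to N5, N5 to N2, and N2 to the terminal N1. That left-hand side is a single molecule in each case, an acyl azide. The right-hand side holds two molecules: an isocyanate, in which N5 and C6 form the unit attached to C4, and dinitrogen, built from N2 and N1. The bond changes are identical in the tert-butyl member and the ethoxycarbonyl member. The right-hand side has a C4-N5 bond that the left-hand side lacks. C4-C6 and N5-N2 are gone from the right-hand side. C6-N5 rises to a double bond, and N2-N1 becomes a triple bond. The one changed group stands on C4: a tert-butyl group in the tert-butyl member, and an ethoxycarbonyl group, attached through its carbonyl carbon, in the ethoxycarbonyl member. It therefore sits directly on an atom whose bonds change. On the left-hand side C4 links it to C6, and on the right-hand side to N5.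

Two reaction energies within 1.0 kcal/mol of each other are too close to call; otherwise the more negative one is named as the lower; for both members the reaction energy is taken between the separate, relaxed molecules of the two sides, right-hand side less left-hand side; the reaction energies compared are electronic ones, for the gas phase; the structures of reactants and products were optimised once, at B3LYP-D3(BJ)/def2-SVP, and both levels use them.

At B3LYP-D3(BJ)/def2-SVP the reaction energy of the tert-butyl member is -46.1 kcal/mol and that of the ethoxycarbonyl member -47.3 kcal/mol, so that the ethoxycarbonyl member lies 1.2 kcal/mol lower.

The tert-butyl member has a reaction energy of -51.1 kcal/mol at B3LYP-D3(BJ)/def2-TZVP, the ethoxycarbonyl member one of -51.9 kcal/mol; with a difference of 0.8 kcal/mol no lower member is named.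

On paper, the ethoxycarbonyl member's reaction forwards and the tert-butyl member's backwards add up to an exchange, whose energy is the ethoxycarbonyl member's reaction energy less the tert-butyl member's.

The step from B3LYP-D3(BJ)/def2-SVP to B3LYP-D3(BJ)/def2-TZVP changes the reaction energy of the tert-butyl member by -5.0 kcal/mol and that of the ethoxycarbonyl member by -4.6 kcal/mol; that takes the difference from -1.2 kcal/mol to -0.8 kcal/mol: a change of 0.4 kcal/mol.

In this class, where 297 pairs of 203 reactions are counted, this change of level shifts a reaction energy by 4.9 kcal/mol and the difference within a pair by 0.2 kcal/mol, median sizes; in eight pairs out of ten the difference changes by at most 0.5 kcal/mol; 148 pairs can be ranked at B3LYP-D3(BJ)/def2-SVP, and at B3LYP-D3(BJ)/def2-TZVP the ranking is unchanged in 136, reversed in none and lost, as too close, in 12; this pair was itself counted for the class.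

If a pair is a new one of this class, carry the difference at B3LYP-D3(BJ)/def2-SVP over unchanged; eight times out of ten the difference at B3LYP-D3(BJ)/def2-TZVP lies within 0.5 kcal/mol of that; in 136 of the 148 ranked pairs the lower member stays the same; single reaction energies are shifted at least twice as much, 4.9 kcal/mol against 0.2 kcal/mol in the median; whether either level is right in itself, these counts do not say.

In this pair the difference changes by 0.4 kcal/mol, within the rule's 0.5 kcal/mol; at B3LYP-D3(BJ)/def2-SVP the lower reaction energy belongs to the ethoxycarbonyl member; at B3LYP-D3(BJ)/def2-TZVP the call is too close.

How often such an estimate holds was counted on some computed cases of the class; for further cases it may hold less often.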